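Start with the groups around the reacting atoms in `C[C:2](=[O:4])[CH-:1][N+:9]#[C:8]c1ccccn1>>C[c:2]1[o:4][c:8](-c2ccccn2)[n:9][cH:1]1`: C8 carries a pyridyl group, attached through the ring carbon next to the pyridine nitrogen, and C2 is the carbonyl carbon of an acetyl group, with O4 as its oxygen and a methyl group as its other substituent. As drawn, from left to right, this step is a ring closure of a C-acyl nitrile ylide to an oxazole. One molecule in, one molecule out: reactant and product are isomers. In the reactant, C1 stands between C2 and N9, bears one hydrogen and has the formal negative charge. N9 has the formal positive charge and a triple bond to C8. That makes a chain of O4, C2, C1, N9 and C8, with O4 and C8 as its ends. The new bond C8-O4 closes it. C2-O4 drops to a single bond. C1-C2 rises to a double bond. C8-N9 is drawn triple in the reactant and double in the product. The oxazole is a five-membered ring with no formal charge. In it, C8 stands between O4 and N9. Nothing was optimised in a solvent model: the gas-phase geometries are kept, and the energy in such a model is computed on them as they are; the barriers told here are electronic energies, all at B3LYP-D3(BJ)/def2-SVP; every barrier is taken from the reactant at its lowest located minimum. In the gas phase this step's barrier is 1.1 kcal/mol; in a conductor-like polarizable continuum model of toluene it is 1.9 kcal/mol; that makes a shift of +0.8 kcal/mol. With 38 steps of this class counted, the barrier shifts by a median of +0.6 kcal/mol, in eight of ten steps by +0.3 kcal/mol to +0.9 kcal/mol; this step is one of the counted; it lies within that span. For a further step that belongs to this class, the estimate of the barrier in the conductor-like model of toluene is the value in the gas phase plus 0.6 kcal/mol; the margin on that is 0.3 kcal/mol, the span's greatest distance from the median; the margin takes up the spread of the shift: how near a continuum model comes to a real solvent is another matter. On the present step 1.1 kcal/mol plus 0.6 kcal/mol comes out at 1.7 kcal/mol, while the conductor-like model of toluene gives 1.9 kcal/mol; the two lie 0.2 kcal/mol apart, inside the margin; with nothing added the gap would be 0.8 kcal/mol.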